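How high is the barrier in `C[C@H:8]([C:4](CC#N)=[O:1])[Si:6](C)(C)C>>C/[CH:8]=[C:4](/CC#N)[O:1][Si:6](C)(C)C`, and what does its transition state look like?

Seeing only these structures, the forecaster pictured silicon bonded partially to C8 and O1 at once in a single cyclic arrangement. Before we follow that thought, let us read what is drawn. In the reactant, Si6 stands on C8 and carries three methyl groups. C8 also bears a methyl group and is joined to C4, the carbonyl carbon, which carries O1 and the cyanomethyl group. In the product, Si6 stands on O1. Si6-O1 forms and Si6-C8 breaks. C4-O1 drops to a single bond, and C8-C4 rises to a double bond. The step drawn here, read from left to right, is a 1,3-shift of a silyl group from carbon to oxygen.

Now back to the forecaster. The forecaster reasoned that silicon would tolerate such an arrangement fairly well. From that it guessed a figure for the barrier. The forecaster argued that the new silicon-oxygen bond would be much stronger than the silicon-carbon bond being lost. That driving force was thought to pull the saddle point toward the reactant side. Si6-C8 should be stretched beyond a normal length at the saddle point, and Si6-O1 should stay noticeably longer than a finished bond. The forecaster guessed a figure for each of these two distances. Both bonds would be partly changed there and neither complete, so the forecaster concluded that the transition state would be central.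

Now we can open the calculation and take one item at a time, beginning with the geometry. Take Si6-C8, the bond that breaks. The optimised structures start from Si6-C8 measuring 1.94 Å at the reactant end of the path and pass through Si6-C8 measuring 2.35 Å at the transition state. The forecast of 2.35 Å for Si6-C8 was exactly right, which counts as a hit.

Oxygen comes next, so we turn to Si6-O1, the bond that forms. The computed path holds Si6-O1 measuring 1.70 Å at the product end of the path, and it passes through Si6-O1 measuring 2.07 Å at the transition state. The forecast of 2.05 Å for Si6-O1 was 0.02 Å too short, which counts as a hit.

With both distances in hand, you can ask about the climb itself. What follows is electronic energy at ωB97M-V/def2-TZVP on geometries from B3LYP-D3(BJ)/def2-SVP in the gas phase wherever nothing else is named, with each barrier counted from the reactant at its lowest located minimum. The step has a barrier in electronic energy above the reactant at its lowest located minimum at ωB97M-V/def2-TZVP//B3LYP-D3(BJ)/def2-SVP in the gas phase that comes to 35.1 kcal/mol. The blind forecast of 32.0 kcal/mol for the barrier in electronic energy above the reactant at its lowest located minimum at ωB97M-V/def2-TZVP//B3LYP-D3(BJ)/def2-SVP in the gas phase was 3.1 kcal/mol too low. For the two sides of the step, the calculation arrives at a reaction energy in electronic energy between the separate, relaxed molecules of the two sides at ωB97M-V/def2-TZVP//B3LYP-D3(BJ)/def2-SVP in the gas phase that comes to -12.9 kcal/mol. The path runs in one stage.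

That leaves your second question, the look of the transition state, and here we need the electrons as well as the atoms. For the figures that come next, by bond order is meant the Wiberg bond order in the IAO basis, by charge the IAO charge, at B3LYP-D3(BJ)/def2-SVP. The saddle point carries a bond order of 0.31 for Si6-O1 at the transition state and a bond order of 0.31 for Si6-C8. Alongside these two stand a bond order of 1.38 for C8-C4 and a bond order of 1.32 for C4-O1.

The charges belong here too, each read in two places. The migrating centre appears as Si6 with a charge of 1.11 e at the reactant end of the path and then Si6 with a charge of 1.22 e at the transition state. On the receiving atom we find O1 with a charge of -0.42 e at the reactant end of the path and then O1 with a charge of -0.56 e at the transition state. The atom that gives up silicon appears as C8 with a charge of -0.41 e at the reactant end of the path and then C8 with a charge of -0.33 e at the transition state.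

How far have the bonds come at the saddle point? Si6-O1 has made 39% of its change in bond order. Si6-C8 has made 61% of its change in bond order. The two forming and breaking bonds have made 50% of their change in bond order on average. The blind forecast that the transition state would be central holds: this is a central transition state.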